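The forecaster could see the drawn structures and the list of bonds that change. What it could not see was any energy, any distance or any bond order from the calculation: those came only afterwards. All it had to work from was this drawing: `Br/[C:9](=[CH:4]\COC[CH:2]=[CH2:6])[CH:1]=[CH2:7]>>Br[C:9]1=[CH:1][CH2:7][CH2:6][C@H:2]2COC[C@@H:4]21`. As drawn, from left to right, this step is an intramolecular Diels-Alder reaction.

Reading the left side as a synthetic chemist would, C7, C1, C9 and C4 make up the diene, with the bromine sitting on the inner carbon C9. C2 and C6 are the vinyl group at the end of the other arm. A methylene, an oxygen and a second methylene link C4 to C2, so the tether is three atoms long. Two bonds form, C4-C2 and C7-C6. C4-C9, C1-C7 and C2-C6 each drop to a single bond, and C9-C1 rises to a double bond. The product as drawn carries a six-membered carbon ring fused to a five-membered ring that holds the oxygen, and the bromine stays on the ring alkene.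

A chemist planning this ring closure wants three things: how high the climb is, how long the new bonds are at the top, and what the top looks like. The forecaster reasoned that neither partner was strongly polarized. It argued that the alkene was a plain terminal one, and that the halogen should have only a modest electronic effect. The forecaster thought the barrier should be set mainly by the cost of distorting both pi systems. It assumed that the tether holding the partners together would pay back part of that cost, and that the forming five-membered ring would add little. The forecaster inferred a figure for the barrier from that balance.

For the lengths, the forecaster pictured an uneven closure. It reasoned that the tether would pull C4 and C2 together, so that C4-C2 should be the shorter forming bond. It expected C7-C6 to trail because that bond closed the larger ring and joined the unsubstituted ends. The forecaster concluded that both distances would still be beyond a single bond and the alkenes only partly pyramidalized, and that the transition state should be central.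

Now the calculation, starting with the climb. The level is B3LYP-D3(BJ)/def2-SVP in the gas phase, the energies are given in electronic energy with zero-point energy and a barrier is counted from the minimum at the reactant end of the path, unless something else is named. The computed step has an 18.5 kcal/mol barrier at B3LYP-D3(BJ)/def2-SVP in the gas phase, in electronic energy with zero-point energy, above the minimum at the reactant end of the path. The blind forecast of 23.0 kcal/mol for the barrier in electronic energy with zero-point energy above the minimum at the reactant end of the path at B3LYP-D3(BJ)/def2-SVP in the gas phase was 4.5 kcal/mol too high. For the step as a whole the calculation has a -34.8 kcal/mol reaction energy at B3LYP-D3(BJ)/def2-SVP in the gas phase, in electronic energy with zero-point energy, between the minima at the two ends of the path. The path runs in one stage.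

Next come the two new bonds. The optimised saddle point has C4-C2 at 2.18 Å at the transition state. The forecast of 2.15 Å for C4-C2 was 0.03 Å too short, which counts as a hit. For the other new bond the same structure has C7-C6 at 2.32 Å. The forecast of 2.45 Å for C7-C6 was 0.13 Å too long, which counts as a hit. Set side by side, C7-C6 at the transition state, 2.32 Å, is longer than C4-C2, 2.18 Å. The finished rings have C4-C2 at 1.53 Å at the product end of the path and C7-C6 at 1.54 Å. The motion across the top carries a single imaginary frequency of 461i cm-1. In that motion, C4-C2 makes up 43% of the stretching of the two forming bonds in the imaginary mode, and C7-C6 makes up 57% of the stretching of the two forming bonds in the imaginary mode.

That leaves the look of the top. By bond order is meant the Wiberg bond order in the IAO basis, by charge the IAO charge. With that settled, how far have the two new bonds come at the saddle point? The structure there has a C4-C2 bond order of 0.34 at the transition state and a C7-C6 bond order of 0.35. On average the two forming bonds stand at 34% of their change in bond order. At the transition state, C4-C2 and C7-C6 are about equally far along. Around the old diene the same structure shows a C9-C1 bond order of 1.34 at the transition state, a C4-C9 bond order of 1.46 and a C1-C7 bond order of 1.54. The vinyl group has a C2-C6 bond order of 1.53. On the position of the saddle point along the path, the blind forecast that the transition state would be central does not hold: the saddle point is early.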